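Look at the two reactants as they are drawn. The hydrogen member starts from `[H]/[N:1]=[C:7](\N)[CH:5](N)[NH2:2]`, the hydroxy member from `N/[C:7](=[N:1]\O)[CH:5](N)[NH2:2]`. In both, C7 is doubly bonded to N1 and carries an amino group. C5, next to C7, carries two amino groups, and one of these is N2. What must happen? The whole step for the hydrogen member is `[H]/[N:1]=[C:7](\N)[CH:5](N)[NH2:2]>>N[C:7]1([NH2:2])[NH:1][CH:5]1N`. N2 moves from C5 to C7, and N1 attaches itself to C5. You can spell that out bond by bond: C7-N2 forms, C5-N1 forms, C5-N2 breaks. The products, `NC1NC1(N)N` and `NC1N(O)C1(N)N`, each hold a ring of three atoms.

Where does the one change sit? It sits directly on N1, an atom that receives a new bond.

What would you expect from the structures alone? The forecaster reasoned that the barrier should depend on how willingly N1 gives its lone pair to C5. It argued that a hydroxy group on N1 would pull electron density away from that nitrogen and would keep the lone pair less available. The forecaster thought that an oxygen-bearing nitrogen should sit less comfortably in the small ring, and that part of this discomfort would be felt on the way up. The forecaster expected the hydrogen member to cyclise more easily, with a penalty for the hydroxy member.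

A word on the energies: unless something else is named, an energy here is an electronic energy at ωB97M-V/def2-TZVP on geometries from B3LYP-D3(BJ)/def2-SVP in the gas phase, and a barrier is counted from the minimum at the reactant end of the path. The blind forecast that the hydrogen member would have the lower barrier holds: the barrier in electronic energy above the minimum at the reactant end of the path at ωB97M-V/def2-TZVP//B3LYP-D3(BJ)/def2-SVP in the gas phase for the hydrogen member, 63.1 kcal/mol, is lower than that for the hydroxy member, 69.6 kcal/mol. As for the size of the gap, the blind forecast of 3.0 kcal/mol for the gap by which the hydrogen member would lie below the other, both barriers taken in electronic energy above the minimum at the reactant end of the path at ωB97M-V/def2-TZVP//B3LYP-D3(BJ)/def2-SVP in the gas phase, came out 3.5 kcal/mol too small. Going from one member to the other, the barrier in electronic energy above the minimum at the reactant end of the path at ωB97M-V/def2-TZVP//B3LYP-D3(BJ)/def2-SVP in the gas phase of the hydroxy member lies 6.5 kcal/mol above that of the hydrogen member.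

Now turn to the two saddle points, where the reacting atoms form a ring of four atoms. Keep in mind that bond orders are Wiberg bond orders in the IAO basis, at B3LYP-D3(BJ)/def2-SVP. The changed group stands on N1. Which bond do you ask about at once? C5-N1. In the calculation, at the transition state of the hydrogen member, C7-N2 is further along than C5-N1, and C5-N2 is further along than C5-N1 at the transition state of the hydrogen member. And with the hydroxy group in place? C7-N2 is further along than C5-N1 at the transition state of the hydroxy member, and C5-N2 is further along than C5-N1 at the transition state of the hydroxy member. Next comes the bond that N2 makes to C7: the share of its change in bond order that C7-N2 has made at the transition state of the hydroxy member, 61%, is smaller than that at the transition state of the hydrogen member, 70%. For the remaining measures, the two members are about the same in the mean share of their change in bond order that the three forming and breaking bonds have made, the share of its change in bond order that C5-N1 has made, the share of its change in bond order that C5-N2 has made and the synchronicity, all at the transition state. On the position along the path, the transition state is central in both members. Where does the step end? The computed end points say that the reaction energy in electronic energy between the minima at the two ends of the path at ωB97M-V/def2-TZVP//B3LYP-D3(BJ)/def2-SVP in the gas phase for the hydroxy member, 26.5 kcal/mol, is higher than that for the hydrogen member, 25.4 kcal/mol.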